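Which groups sit at the reacting atoms? You read them off this drawing: `CN=[C:9]=[N:4]C.O=[N+]([O-])c1cccc([C:6](=[O:3])[OH:5])c1>>C/N=[C:9](/[NH:4]C)[O:3][C:6](c1cccc([N+](=O)[O-])c1)=[O:5]`. The step drawn here, read from left to right, is an addition of a carboxylic acid to a carbodiimide over a ring of six, giving the O-acylisourea.

On the left you have two molecules. The first, `CN=[C:9]=[N:4]C`, is the carbodiimide, with C9 as the carbon between two nitrogens and a methyl group on each nitrogen; N4 is the nitrogen that reacts. The second, `[O:3]=[C:6]([OH:5])c1cccc([N+](=O)[O-])c1`, is the carboxylic acid. Its carboxyl carbon C6 stands on a benzene ring, and a nitro group sits on that ring with one ring carbon between it and the carbon that bears C6. What is at C6? Two oxygens: O3 is the carbonyl oxygen, and O5 is the hydroxyl oxygen, which holds H5. On the right you have one molecule, `C/N=C(/NC)OC(=O)c1cccc([N+](=O)[O-])c1`, the O-acylisourea.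

Which bonds are new? C9-O3 forms, and it joins the carbonyl oxygen of the acid to the central carbon of the carbodiimide. N4-H5 forms as well, and it puts the acid's hydrogen on the nitrogen that carried a double bond to C9. Which bond is gone? O5-H5 breaks. What happens to the bonds that stay? N4-C9 drops to a single bond. O3-C6 drops to a single bond, and C6-O5 rises to a double bond. Where does that leave the two oxygens? O3 is the link between C9 and C6, and O5 is the carbonyl oxygen of the new group.

Everything here is at B3LYP-D3(BJ)/def2-SVP in the gas phase, the geometries and harmonic frequencies too; both reaction energies are differences between the separate, relaxed molecules of the two sides, product side less reactant side; throughout this class two molecules become one. The electronic reaction energy of this step, -20.7 kcal/mol, becomes -18.2 kcal/mol with zero-point energy: the correction amounts to +2.5 kcal/mol. Every vibration keeps some energy even at absolute zero, its zero-point energy; one molecule made from two has more vibrations than the two had together. Across all classes, over 22,029 computed steps in which two molecules become one (none larger than 28 non-hydrogen atoms), +4.5 kcal/mol is the median correction, and from +3.4 kcal/mol to +5.6 kcal/mol lie four in five; for a step whose class is not counted, that gives: electronic reaction energy plus 4.5 kcal/mol, margin 1.1 kcal/mol. That count is mostly of cycloadditions, though, and a whole class of any kind can lie outside its margin. Narrowed to this class (49 counted steps) the median correction is +2.6 kcal/mol and four in five fall between +2.4 kcal/mol and +2.9 kcal/mol; the step told here stands inside that range. With the class known, add 2.6 kcal/mol to a further step's electronic reaction energy to get the one with zero-point energy, with a margin of 0.3 kcal/mol (how far that range reaches from its median); the margins told here describe the correction's spread, not the reaction energy's accuracy. Worked on this step, the rule by the count of molecules gives -16.2 kcal/mol; computed: -18.2 kcal/mol; 2.0 kcal/mol apart, outside the count's margin of 1.1 kcal/mol. The class's rule yields -20.7 kcal/mol plus 2.6 kcal/mol, that is -18.1 kcal/mol, and leaves 0.1 kcal/mol to the computed -18.2 kcal/mol: inside the class's margin of 0.3 kcal/mol; the nearer estimate is the class's.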